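Take the step as drawn, `CC1(C)CC(=O)[N-:2]/[N+:9]1=[CH:3]/C.C[N:7]=[CH2:4]>>CC1(C)CC(=O)[N:2]2[N:9]1[C@@H:3](C)[N:7](C)[CH2:4]2`: the bonds you have to make are C3-N7 and N2-C4, and nothing has to break outright. C3-N9 drops to a single bond, and N7-C4 drops to a single bond. As drawn, from left to right, this step is a 1,3-dipolar cycloaddition of an azomethine imine to an imine. Partner A is `C/[CH:3]=[N+:9]1/[N-:2]C(=O)CC1(C)C`, which bears N2, C3 and N9, and partner B is `[CH2:4]=[N:7]C`, which bears C4 and N7.

What sits around the reacting atoms? Partner A is built on a five-membered ring. C3 lies outside that ring and carries a methyl group and one hydrogen. N2 bears the formal negative charge and is bonded to the carbonyl carbon, while N9 bears the formal positive charge and is bonded to the ring carbon with two methyl groups. In partner B, N7 carries a methyl group and C4 is a methylene end.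

So what do you need to ask? How long are the new bonds at the transition state, how far has each come, and what does the climb cost?

Start with the geometry. The optimised structure has C3-N7 at 1.97 Å and N2-C4 at 2.10 Å at the transition state, along with a single imaginary frequency of 400i cm-1.

How far has each bond come? Bond orders are Wiberg bond orders in the IAO basis and charges are IAO charges, at B3LYP-D3(BJ)/def2-SVP. At this point you find C3-N7 with a bond order of 0.44 at the transition state and N2-C4 with a bond order of 0.38. C3-N7 has covered 45% of the way to its product bond order, and N2-C4 has covered 39% of the way to its product bond order. What about the two drawn double bonds? The same structure has C3-N9 with a bond order of 1.34 and N7-C4 with a bond order of 1.52.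

Where does that put you between reactant and product? The saddle point is central, and on average the two forming bonds stand at 42% of their change in bond order at the transition state. Does the path pass through an intermediate stage? Here, along the path the bonds change in one stage.

Now for the energy. The level is ωB97X-D/def2-TZVP//B3LYP-D3(BJ)/def2-SVP in the gas phase, the energies are given in electronic energy and a barrier is counted from the separated molecules, unless something else is named. The calculation gives a barrier of 8.0 kcal/mol in electronic energy above the separated molecules at ωB97X-D/def2-TZVP//B3LYP-D3(BJ)/def2-SVP in the gas phase.

What does it cost to bend each partner into shape? The electronic distortion energy of partner B at B3LYP-D3(BJ)/def2-SVP in the gas phase, 6.1 kcal/mol, is smaller than that of partner A, 14.3 kcal/mol. Against that cost stands an electronic interaction energy of -17.8 kcal/mol between the two distorted partners at the transition state at B3LYP-D3(BJ)/def2-SVP in the gas phase.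

Which way do electrons pass between the partners? Compare the two frontier orbital pairings: the gap from the HOMO of partner A to the LUMO of partner B at B3LYP-D3(BJ)/def2-SVP, 5.5 eV, and the gap from the HOMO of partner B to the LUMO of partner A at B3LYP-D3(BJ)/def2-SVP, 5.5 eV, are about the same.

And where does the step end? It closes with a -35.5 kcal/mol reaction energy in electronic energy between the separate, relaxed molecules of the two sides at ωB97X-D/def2-TZVP//B3LYP-D3(BJ)/def2-SVP in the gas phase.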